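Notes to self on the cycloaddition `C[C:6](C)=[N+:9]=[N-:3].CS/[CH:7]=[CH:1]/C>>CS[C@@H:7]1[N:3]=[N:9][C:6](C)(C)[C@H:1]1C`, starting from what the drawings show.

The first partner is `C[C:6](C)=[N+:9]=[N-:3]`. C6 carries two methyl groups and is double-bonded to N9, which holds the formal positive charge; N3 is the terminal nitrogen with the formal negative charge. The second partner is `CS/[CH:7]=[CH:1]/C`. Its double bond is C1-C7, where C7 bears the methylthio group and C1 bears a methyl group, and the two substituents are drawn trans across the double bond. The product `CS[C@@H:7]1[N:3]=[N:9][C:6](C)(C)[C@H:1]1C` is a five-membered ring, going round as C7, N3, N9, C6, C1. In it C6 is a quaternary carbon still holding both methyls, and it is joined to the methyl-bearing C1, while N3 is joined to the sulfur-bearing C7.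

Bookkeeping of the bonds. Two new bonds: C6-C1 forms and N3-C7 forms. C6-N9 drops to a single bond, and C1-C7 drops to a single bond as well. In the drawings N9 and N3 are doubly bonded on both sides of the arrow, with the formal charges gone in the product. At the transition state the reacting atoms form a ring of five atoms.

Questions I want answered as I walk from the reactant end to the product end. Where on the path does the transition state lie? Do the bond changes come in one go, or is there a pause between them? How high is the climb? How long are the two new bonds at a point on the way up, and how long are they near the end?

Conventions, so that I can still read this later: by bond order is meant the Wiberg bond order in the IAO basis. Also, energies are given in electronic energy at B3LYP-D3(BJ)/def2-SVP in the gas phase, unless something else is named, and a barrier is counted from the complex of the two partners.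

On the shape of the path, along the path the bonds change in one stage.

Now a point on the way up, where the things to look at are the two gaps that will close the ring, carbon to carbon on one side and nitrogen to carbon on the other. The calculation has it that 26% into the stretch of the path in which the bonds change, the electronic energy at B3LYP-D3(BJ)/def2-SVP in the gas phase stands at 15.5 kcal/mol above the complex of the two partners; C6-C1 is 2.35 Å long (bond order 0.22), N3-C7 is 2.41 Å long (0.18).

Next thing to locate is the top. Along the same coordinate, the transition state comes at 36% of the stretch of the path in which the bonds change. As a label for it, judged by how far the bond changes have come, the transition state is early.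

The height at that top comes out as a 16.7 kcal/mol barrier in electronic energy above the complex of the two partners at B3LYP-D3(BJ)/def2-SVP in the gas phase. A single-point energy on the same geometry gives an 18.2 kcal/mol barrier in electronic energy above the complex of the two partners at ωB97M-V/def2-TZVP//B3LYP-D3(BJ)/def2-SVP in the gas phase.

For each new bond there is also a halfway mark worth writing down. In the computed path C6-C1 is half changed at 45% of the stretch of the path in which the bonds change, and N3-C7 is half changed at 53% of that stretch.

Finally the product end. What to check there is whether the two ring-closing contacts have reached the length of ordinary single bonds, and where the energy stands against the starting complex. At that end, 96% into the stretch of the path in which the bonds change, the electronic energy at B3LYP-D3(BJ)/def2-SVP in the gas phase stands at 19.6 kcal/mol below the complex of the two partners; C6-C1 is 1.62 Å long (bond order 0.93), N3-C7 is 1.68 Å long (0.86).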